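The first thought on seeing these structures concerns charge: `Nc1ncc([S@@+]([O-])c2c[n:5]c3ccccc3n2)s1.[CH3:8][Br:2]>>Nc1ncc([S@@+]([O-])c2c[n+:5]([CH3:8])c3ccccc3n2)s1.[Br-:2]`. The change drawn is an SN2 attack on an alkyl halide by the ring nitrogen of a pyridine-type heteroarene. The forecaster reasoned that two neutral partners must here become a cation and an anion. The forecaster pictured the in-plane lone pair of N5 attacking C8 from behind and expelling bromide in one displacement. The forecaster argued that electrostatic attraction within the pair must pay almost entirely for the separation of charge. The forecaster judged N5 a weak nucleophile since the second ring nitrogen and the sulfinyl group on the ring carbon neighbouring that second nitrogen should both draw electron density away. The aminothiazole group should reach N5 only weakly through the sulfinyl link. Against that, the large polarizable molecule might spread the growing positive charge better than a small pyridine could. The forecaster expected a small correction for the soft modes since both partners should be associated beforehand. The forecaster weighed these points into one figure for the barrier. The forecaster reasoned that the weak nucleophile and the charge separation would both favour a stretched bond to bromine. The forecaster expected the forming bond from N5 to C8 to be clearly longer than in the finished cation.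

Behind both geometries and energies stands OrbMol v2, which is a neural network potential. Energies are gas-phase free energy (Grimme's treatment of low modes, 298 K, 1 atm), measured from the complex of both partners, if nothing else is said. For this step the calculation yields a 37.4 kcal/mol barrier. The blind guess of 29.0 kcal/mol for the barrier was 8.4 kcal/mol too low. GFN2-xTB gave charges and Wiberg bond orders. The saddle point carries an N5-C8 bond order of 0.48 in the transition structure and a C8-Br2 bond order of 0.43. The substrate has given up charge at the saddle point, and the bromomethane has taken up charge at the transition state. Now the lengths. The bond that forms joins N5 to C8. The computed structure has N5-C8 at 1.88 Å at the saddle, and the product has N5-C8 measuring 1.48 Å at the path's end. The blind forecast of 2.00 Å for N5-C8 at the transition state was 0.12 Å too long. The bond that breaks joins C8 to Br2. The reactant has a C8-Br2 distance of 1.94 Å at the start of the path, and the saddle point has C8-Br2 at 2.50 Å at the saddle point. The forecast of 2.47 Å for C8-Br2 was 0.03 Å too short. The path was followed from a single starting conformer. The potential approximates ωB97M-V/def2-TZVPD.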